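`CCC[C:9]#[N+:4][S-:2].C[Se][CH:3]=[CH2:1]`

What can be read off the drawings before any energy is trusted? Both nitrile sulfides carry the varied group directly on C9, one of the atoms that take a new bond: a propyl group in `CCC[C:9]#[N+:4][S-:2]` and a (methoxycarbonyl)methyl group in `COC(=O)C[C:9]#[N+:4][S-:2]`. In each case a methylene stands on C9, and in the second case the ester group lies one methylene beyond it. Nothing else differs between the two reactions. The partner is the same in both, `[CH2:1]=[CH:3][Se]C`, with selenium on C3 and a bare methylene end at C1. Which atoms must be watched? Two bonds form, C9-C1 and S2-C3, while C1-C3 drops to a single bond and C9-N4 drops from a triple to a double bond. The products, `CCCC1=NS[C@H]([Se]C)C1` and `COC(=O)CC1=NS[C@H]([Se]C)C1`, each hold a five-membered ring.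

What should one group in this place do to the barrier? The forecaster reasoned that the selenium lone pair would push density into C1. It argued that a dipole carbon poorer in electrons should engage that end of the alkene more readily. It expected the ester group to withdraw density from C9 through the single methylene, while the propyl group would act as a mild donor. The forecaster concluded that the (methoxycarbonyl)methyl member would have the lower barrier, and it guessed how wide the gap would be.

The level is ωB97M-V/def2-TZVP//B3LYP-D3(BJ)/def2-SVP in the gas phase and the energies are given in electronic energy, unless something else is named; a barrier is counted from the separated molecules. The blind forecast that the (methoxycarbonyl)methyl member would have the lower barrier holds: the barrier in electronic energy above the separated molecules at ωB97M-V/def2-TZVP//B3LYP-D3(BJ)/def2-SVP in the gas phase for the (methoxycarbonyl)methyl member, 7.6 kcal/mol, is lower than that for the propyl member, 8.9 kcal/mol. As for the width of that gap, the blind forecast of 1.5 kcal/mol for the gap by which the (methoxycarbonyl)methyl member would lie below the other, both barriers taken in electronic energy above the separated molecules at ωB97M-V/def2-TZVP//B3LYP-D3(BJ)/def2-SVP in the gas phase, came out 0.2 kcal/mol too large, which counts as a hit.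

Counted from one member to the other, what is the difference? The barrier in electronic energy above the separated molecules at ωB97M-V/def2-TZVP//B3LYP-D3(BJ)/def2-SVP in the gas phase of the propyl member lies 1.3 kcal/mol above that of the (methoxycarbonyl)methyl member. The calculation offers a second reading of the pair: the barrier in electronic energy above the separated molecules at B3LYP-D3(BJ)/def2-SVP in the gas phase for the (methoxycarbonyl)methyl member, 0.8 kcal/mol, is lower than that for the propyl member, 2.4 kcal/mol.

Two barriers say nothing yet about the structures at the top of them. The varied group stands on C9. What length has C9-C1 reached at each transition state, and what of S2-C3? The propyl member shows 2.15 Å for C9-C1 and 2.94 Å for S2-C3 at the transition state of the propyl member. The (methoxycarbonyl)methyl member shows 2.16 Å for C9-C1 and 3.01 Å for S2-C3 at the transition state of the (methoxycarbonyl)methyl member.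

How far have the forming bonds come in each member? Bond orders are Wiberg bond orders in the IAO basis, at B3LYP-D3(BJ)/def2-SVP. The two members are about the same in the C9-C1 distance, the mean share of their change in bond order that the two forming bonds have made and the synchronicity, all at the transition state. The transition state is early in both members.

One length remains to be set side by side, the one at the sulfur end. S2-C3 at the transition state of the propyl member, 2.94 Å, is shorter than that bond at the transition state of the (methoxycarbonyl)methyl member, 3.01 Å.

Where does the step end, once the ring has closed? The reaction energy in electronic energy between the separate, relaxed molecules of the two sides at ωB97M-V/def2-TZVP//B3LYP-D3(BJ)/def2-SVP in the gas phase for the propyl member, -51.1 kcal/mol, is higher than that for the (methoxycarbonyl)methyl member, -55.5 kcal/mol.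

Does the barrier go along with the S2-C3 distance in this pair?

In this pair the lower barrier in electronic energy above the separated molecules at ωB97M-V/def2-TZVP//B3LYP-D3(BJ)/def2-SVP in the gas phase goes with the longer S2-C3 distance at the transition state.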